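How does this bicyclic adduct come apart, and how high is the barrier for that step?

Let's begin with the drawing and with the groups at the atoms that react: `COC(=O)[C:9]1=[C:1](C(F)(F)F)[C@H:10]2[O:5][C:4](=O)[C@:11]1(Cl)[CH:6]=[CH:2]2>>O=[C:4]=[O:5].COC(=O)[c:9]1[c:11](Cl)[cH:6][cH:2][cH:10][c:1]1C(F)(F)F`. C11 is a bridgehead carbon and bears a chlorine atom; its neighbour C4 is a carbonyl carbon. C10 is the other bridgehead, bears a hydrogen atom and is bonded to the ring oxygen O5, which links it to C4. Beside C11 stands C9 with the methyl ester group, and beside C10 stands C1 with the trifluoromethyl group; C9 and C1 share a double bond. C6 and C2, each with a hydrogen atom, share another double bond and join C11 to C10. Three bridges of two atoms each span the bridgeheads, and each ring of the drawn molecule has six atoms.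

As drawn, from left to right, this step is a retro-Diels-Alder loss of carbon dioxide from the bicyclic adduct of a 2-pyrone and an alkyne.

Two bonds break, C11-C4 and C10-O5, and the bridge of C4 and O5 leaves with its carbonyl oxygen as carbon dioxide, in which O5-C4 rises to a double bond. The remaining carbons C9, C11, C6, C2, C10 and C1 make up a new benzene ring. In it C11 bears the chlorine atom and C10 a hydrogen atom, each with no bond left to the old bridge. C11-C6, C11-C9, C2-C10 and C10-C1 gain double-bond character, and C6-C2 and C9-C1, drawn double in the adduct, are benzene ring bonds in the product.

Barriers from the reactant at its lowest located minimum, in electronic energy, in the gas phase, on geometries optimised at B3LYP-D3(BJ)/def2-SVP. Between B3LYP-D3(BJ)/def2-SVP and ωB97M-V/def2-TZVP this step's barrier moves by +4.7 kcal/mol: from 14.5 kcal/mol to 19.2 kcal/mol. That move has a median of +4.8 kcal/mol in its class (357 steps computed alike) and runs from +4.3 kcal/mol to +5.3 kcal/mol in eight of ten: this step lies inside that span. The barrier at B3LYP-D3(BJ)/def2-SVP with the class's median added came within 0.5 kcal/mol of the barrier at ωB97M-V/def2-TZVP in eight of ten or more of these steps: allow for as much on a next step of the class. Taken as it is, this step's barrier at B3LYP-D3(BJ)/def2-SVP misses the one at ωB97M-V/def2-TZVP by 4.7 kcal/mol; adding the median gives 19.3 kcal/mol and leaves 0.1 kcal/mol: within the allowance. This step is one of the 357 steps counted.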